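`C[N-:9][N+:5]#[C:3]c1ccccc1.C[C:2]#[C:8]CO`

A phenyl group sits on C3 and a methyl group on N9 of the one partner, and a methyl group on C2 and a hydroxymethyl group on C8 of the other, in `C[N-:9][N+:5]#[C:3]c1ccccc1.C[C:2]#[C:8]CO>>C[n:9]1[n:5][c:3](-c2ccccc2)[c:2](C)[c:8]1CO`. As drawn, from left to right, this step is a 1,3-dipolar cycloaddition of a nitrile imine to an alkyne. In `C[N-:9][N+:5]#[C:3]c1ccccc1` the atoms N9, N5 and C3 form an open chain: N9 carries the formal negative charge and has a single bond to N5, N5 carries the formal positive charge, and a triple bond joins N5 to C3. The two formal charges cancel, and the molecule is neutral overall. The partner `C[C:2]#[C:8]CO` is an alkyne whose triple bond C2-C8 lies inside the carbon chain, with a carbon substituent at each end; its hydroxyl group is bonded to the methylene carbon attached to C8, one atom beyond the reacting carbon. Two bonds form, C3-C2 and N9-C8, each joining an end of the open chain to an end of the triple bond. The triple bonds C3-N5 and C2-C8 both end up as ring bonds. The product `C[c:2]1[c:3](-c2ccccc2)[n:5][n:9](C)[c:8]1CO` is a pyrazole, a five-membered ring with two adjacent nitrogen atoms and no formal charges. N5 is the one ring atom with no substituent, and the ring atoms N9, C3, C2 and C8 bear methyl, phenyl, methyl and hydroxymethyl in that sequence. On geometries from B3LYP-D3(BJ)/def2-SVP throughout: electronic energies in the gas phase, with barriers from the complex of the two partners. From B3LYP/def2-SVP to B3LYP-D3(BJ)/def2-SVP this step's barrier goes from 16.6 kcal/mol to 15.3 kcal/mol: by -1.3 kcal/mol. The moves of 121 steps computed alike in its class have the median -1.9 kcal/mol; the middle eight tenths reach from -2.8 kcal/mol to 0.0 kcal/mol: this step lies inside that span. For a next step computed alike, put the B3LYP-D3(BJ)/def2-SVP barrier at the B3LYP/def2-SVP barrier plus the class's median, allowance 1.9 kcal/mol: eight of ten or more of the counted steps lay inside. Taken as it is, this step's barrier at B3LYP/def2-SVP misses the one at B3LYP-D3(BJ)/def2-SVP by 1.3 kcal/mol; the median puts the sum at 14.7 kcal/mol, a distance of 0.6 kcal/mol: within the allowance. This step belongs to the 121 steps counted.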